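On seeing `CCCCc1n[c:8]([Cl:9])c2n1[C@@H](c1ccc(-c3ccccc3-c3nnn[nH]3)cc1)CC=C2C(=O)O.C[NH:5]C>>CCCCc1n[c:8]([NH+:5](C)C)c2n1[C@@H](c1ccc(-c3ccccc3-c3nnn[nH]3)cc1)CC=C2C(=O)O.[Cl-:9]` the forecaster reasoned that the step should be costly. What happens here is an attack of a neutral amine at a chlorine-bearing heteroaryl carbon. The substrate has a five-membered ring with two nitrogen atoms, fused to a six-membered ring that holds a carboxylic acid group. Chlorine sits on C8 of the former. N5 of the dimethylamine carries two methyl groups and one hydrogen. C8-N5 forms and C8-Cl9 breaks. The right-hand side shows a cation with a positive charge on N5, beside a chloride anion, and no other molecule appears on either side.

The forecaster argued that only the attraction between the departing ion and the developing cation would offset this separation of charge. It judged the five-membered ring to be a poor electrophile. Two features, it thought, should help somewhat: the ring nitrogen next to C8 could take up negative charge, and the conjugated acid could spread charge into the carboxyl group, but this second premise is mistaken, as that group is cross-conjugated and cannot take up the charge by resonance. These features were expected to lower the barrier. For the transition state, the forecaster reasoned that nitrogen must bond substantially before chloride could leave. The carbon-nitrogen distance was expected to be close to that of a stretched single bond. The forecaster expected the carbon-chlorine bond to be clearly elongated with the ring carbon turning tetrahedral. On energy, the forecaster expected charge separation and the disturbance of the ring to set the electronic part. The joining of two molecules would add a further cost in free energy.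

Both energies and geometries come from OrbMol v2, which is a neural network potential. Gas-phase free energy (298 K, 1 atm, low modes after Grimme) is meant, counted from the separate molecules, where nothing else is named.

How high is the climb? The step as drawn carries a 34.9 kcal/mol barrier. The blind forecast of 43.0 kcal/mol for the barrier lies 8.1 kcal/mol over the calculated value. A single initial conformer lies behind the barrier.

GFN2-xTB yielded the Wiberg bond orders and the charges. Between the two molecules, the dimethylamine has given up charge at the transition state, and the substrate has taken up charge at the transition state.

Now the geometry, beginning on the nitrogen side. The product shows C8-N5 of length 1.44 Å at the end of the path, and the saddle point has C8-N5 at 1.80 Å in the transition state. The guess of 1.65 Å for C8-N5 is 0.15 Å shorter than the calculated value. The same structure carries a C8-N5 bond order of 0.49.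

On the chlorine side, the reactant shows C8-Cl9 at 1.71 Å at the reactant end. The transition state has a C8-Cl9 bond order of 0.81 in the transition state and C8-Cl9 at 1.87 Å at the saddle point. The guess of 2.25 Å for C8-Cl9 is 0.38 Å longer than the calculated value. The potential mimics ωB97M-V/def2-TZVPD. The energy of the saddle point was lowered by three tenths of a kcal/mol, to agree with DFT on steps of this kind.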